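`CC[N:8]=[N+:9]=[N-:4].N#C[C:5](C#N)=[CH2:6]`

An ethyl group sits on N8 and two cyano groups sit on C5 in `CC[N:8]=[N+:9]=[N-:4].N#C[C:5](C#N)=[CH2:6]>>CC[N:8]1[N:9]=[N:4][CH2:6][C:5]1(C#N)C#N`, while C6 is a methylene end. Partner A is `CC[N:8]=[N+:9]=[N-:4]`, which bears N4, N8 and N9, and partner B is `[CH2:6]=[C:5](C#N)C#N`, which bears C5 and C6. The step drawn here, read from left to right, is a 1,3-dipolar cycloaddition of an azide to an alkene.

Two bonds must form, N8-C5 and N4-C6, and a ring of five atoms closes in the product. In the drawing, C5-C6 drops to a single bond, and N8-N9 drops to a single bond.

From the structures one would expect the two cyano groups to pull electron density out of the double bond and to leave C6 as the electrophilic end. The forecaster mistook N4 for the nucleophilic end of partner A, which in an azide is the substituted nitrogen, here N8, and on that premise reasoned that N8 would accept positive character. The forecaster expected N4-C6 to be clearly further along than N8-C5 at the transition state. It reasoned that the cyano groups would lower the acceptor orbital of partner B and that the barrier should benefit from this electronic match.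

The optimised saddle point, with a single imaginary frequency of 443i cm-1, has N8-C5 at 2.26 Å and N4-C6 at 1.89 Å at the transition state. The forecast of 2.55 Å for N8-C5 proved 0.29 Å too long. At the methylene end, the forecast of 2.05 Å for N4-C6 proved 0.16 Å too long.

How far has each bond come? The bond orders are of Wiberg's kind, in the IAO basis and the charges are IAO charges, at B3LYP-D3(BJ)/def2-SVP. In the calculation, N8-C5 has made 27% of its change in bond order at the transition state, and N4-C6 has made 51% of its change in bond order. The bond order of N8-C5 at the transition state, 0.26, is smaller than that of N4-C6, 0.52. The blind forecast that N4-C6 would be further along than N8-C5 at the transition state holds: at the transition state, N8-C5 is less advanced than N4-C6. The same structure has N8-N9 with a bond order of 1.51 at the transition state and C5-C6 with a bond order of 1.35. The calculation assigns a synchronicity of 0.70 at the transition state, and the two forming bonds have made 39% of their change in bond order on average at the transition state. As to the place of this structure on the path, this is an early transition state, and along the path the bonds change in one stage.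

Which partner gives electrons? Partner A has given up 0.12 e of charge at the transition state, and partner B has taken up 0.12 e of charge at the transition state. Which pair of frontier orbitals stands closer? The gap from the HOMO of partner B to the LUMO of partner A at B3LYP-D3(BJ)/def2-SVP, 7.9 eV, is larger than the gap from the HOMO of partner A to the LUMO of partner B at B3LYP-D3(BJ)/def2-SVP, 4.0 eV.

How high is the barrier? Unless something else is named, barriers are counted from the separated molecules and given in electronic energy, in the gas phase, at ωB97M-V/def2-TZVP//B3LYP-D3(BJ)/def2-SVP. The climb comes out as a 15.9 kcal/mol barrier at ωB97M-V/def2-TZVP//B3LYP-D3(BJ)/def2-SVP in the gas phase, in electronic energy, above the separated molecules. The blind forecast of 11.0 kcal/mol for the barrier in electronic energy above the separated molecules at ωB97M-V/def2-TZVP//B3LYP-D3(BJ)/def2-SVP in the gas phase proved 4.9 kcal/mol too low.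

What does it cost to bend each partner into shape? The 22.7 kcal/mol of electronic energy to distort partner A, the 10.2 kcal/mol of electronic energy to distort partner B and the electronic interaction energy of -23.1 kcal/mol between them add up to the barrier of 9.8 kcal/mol in electronic energy above the separated molecules at B3LYP-D3(BJ)/def2-SVP in the gas phase.

Where does the step end? The path closes with a -24.1 kcal/mol reaction energy at ωB97M-V/def2-TZVP//B3LYP-D3(BJ)/def2-SVP in the gas phase, in electronic energy, between the separate, relaxed molecules of the two sides.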